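`CC(C)[N-:4]/[N+:5](C)=[N:6]/C.C[C:7]#[CH:8]`

We have two new bonds to make on this board, N6-C7 and N4-C8, and no drawn bond to break outright. Let us put the step up as drawn: `CC(C)[N-:4]/[N+:5](C)=[N:6]/C.C[C:7]#[CH:8]>>CC(C)[N:4]1[N:5](C)[N:6](C)[C:7](C)=[CH:8]1`. We take the left side slowly. The chain of nitrogens runs N4, N5, N6. N4 carries the isopropyl group and the formal negative charge, N5 carries a methyl group and the formal positive charge, and N6 carries the other methyl group. N6-N5 is drawn double. In the alkyne, C7 carries a methyl group and C8 a hydrogen, and C7-C8 is drawn triple.

Now the right side. N6 is bonded to C7, N4 is bonded to C8, and the formal charges are gone. N6-N5 drops to a single bond, and C7-C8 is drawn double. The two ends of the chain, N4 and N6, take up the alkyne, so N5 stays in the middle with its methyl group. The methyl group on C7, the hydrogen on C8 and the isopropyl group on N4 all stay where they are. The product as drawn holds a ring of five atoms.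

The step drawn here, read from left to right, is a 1,3-dipolar cycloaddition of an azimine to an alkyne.

We agree on our terms before anything goes on the board. To keep our numbers straight, unless the sentence names something else, read every energy as electronic energy at B3LYP-D3(BJ)/def2-SVP in the gas phase and every barrier as measured from the complex of the two partners. Also, by bond order is meant the Wiberg bond order in the IAO basis.

Our eyes go to the two gaps that have to close, N6 to C7 and N4 to C8. 2% of the way along the stretch of the path in which the bonds change, the electronic energy at B3LYP-D3(BJ)/def2-SVP in the gas phase lies 9.3 kcal/mol above the complex of the two partners; N6-C7 measures 2.61 Å (bond order 0.06), N4-C8 measures 2.56 Å (0.06).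

Where, along the stretch in which N6-C7 and N4-C8 form, does the transition state lie? The transition state is reached at 42% of the stretch of the path in which the bonds change.

How high is the climb that carries N6 onto C7 and N4 onto C8? It comes out as a barrier of 20.8 kcal/mol in electronic energy above the complex of the two partners at B3LYP-D3(BJ)/def2-SVP in the gas phase. Beside it, for the same pair N6-C7 and N4-C8, stands a barrier of 23.6 kcal/mol in electronic energy above the complex of the two partners at ωB97M-V/def2-TZVP//B3LYP-D3(BJ)/def2-SVP in the gas phase.

And how far have N6-C7 and N4-C8 come in bond order at that transition state? At the transition state the two forming bonds stand, on average, at 34% of their change in bond order; under 40% counts as early and over 60% as late, so it is early; the per cent of the stretch measures something else, the place on the way. For N6-C7 and N4-C8, along the path the bonds change in one stage.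

Where do N6-C7 and N4-C8 stand beyond the transition state? 77% of the way along the stretch of the path in which the bonds change, the electronic energy at B3LYP-D3(BJ)/def2-SVP in the gas phase lies 3.2 kcal/mol below the complex of the two partners; N6-C7 measures 1.75 Å (bond order 0.82), N4-C8 measures 1.75 Å (0.82). The path goes on beyond the point at 77% of that stretch: the energy there is still 38.7 kcal/mol above the minimum at the product end of the path. Between the two ends the calculation finds a reaction energy of -41.9 kcal/mol in electronic energy between the minima at the two ends of the path at B3LYP-D3(BJ)/def2-SVP in the gas phase.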